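In `[H]/[O+:8]=[C-:9]\[CH:2](C(N)=O)[C:5](=C)N>>C=[C:5](N)/[C:9]([OH:8])=[CH:2]/C(N)=O`, C2 bears a hydrogen and an amide group, C5 bears an amino group and a methylene end, and C9 is bonded to C2 and O8. Sorted by what happens to the bonds, this step stands with steps that start from one molecule, from a public data set, recomputed alike, in which likewise a carbon-carbon bond forms, a carbon-carbon bond breaks, a carbon-carbon single bond becomes a double bond and a carbon-oxygen double bond becomes a single bond. The sorting looks at the changing bonds and at which of them share an atom, at nothing beyond in the molecule; the members hold up to 10 non-hydrogen atoms.

The reactant is a single open-chain molecule in which C2 is joined to three carbons: the amide carbon, C5 and C9. C9 carries a formal minus charge and has just two neighbours. Its double bond runs to O8, which carries a formal plus charge and a hydrogen. C5 is a doubly bonded carbon attached to C2 by a single bond. The unit of C5, with its amino group and methylene end, changes its place from C2 to C9: C5-C2 breaks and C9-C5 forms in the same step. C9-O8 drops to a single bond, and C9-C2 rises to a double bond. At the saddle point three of the four labelled atoms form a ring, and the fourth lies outside it. The product is an open-chain diene with no formal charges: C9 now bears a hydroxyl group and C5, and is doubly bonded to C2.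

Counted from the minimum at the reactant end of the path: electronic energies, gas phase, geometries from B3LYP-D3(BJ)/def2-SVP throughout. 32.7 kcal/mol at M06-2X/def2-TZVP, 34.9 kcal/mol at ωB97M-V/def2-TZVP: this step's barrier moves by +2.2 kcal/mol between the two. For that change the class's median is +1.8 kcal/mol over 62 steps computed alike; eight of ten lie between +1.2 kcal/mol and +3.1 kcal/mol; this step lies inside that span. What carries over to a next step computed alike is the barrier at M06-2X/def2-TZVP plus the class's median, with an allowance of 1.3 kcal/mol, as an estimate of the barrier at ωB97M-V/def2-TZVP: in the class itself that held for eight of ten or more of the steps. Left as it stands, this step's 32.7 kcal/mol at M06-2X/def2-TZVP lies 2.2 kcal/mol from its barrier at ωB97M-V/def2-TZVP; adding the median gives 34.5 kcal/mol and leaves 0.4 kcal/mol: within the allowance. This step is one of the 62 steps counted.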